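In `CC(=O)[N-:8][N+:7](C)=[CH2:5].CC(=O)O[CH:6]=[CH2:1]>>CC(=O)O[C@H:6]1[CH2:5][N:7](C)[N:8](C(C)=O)[CH2:1]1`, two bonds have to be made, C5-C6 and N8-C1. As drawn, from left to right, this step is a 1,3-dipolar cycloaddition of an azomethine imine to an alkene. The azomethine imine `CC(=O)[N-:8][N+:7](C)=[CH2:5]` has a chain of three atoms: C5 is a methylene carbon joined by a double bond to N7, N7 bears a methyl group and a formal positive charge, and N8, joined to N7 by a single bond, bears an acetyl group and a formal negative charge. The alkene `CC(=O)O[CH:6]=[CH2:1]` has a terminal methylene carbon, C1, and C6 bears one hydrogen and the acetoxy group, attached through its oxygen. C5-N7 drops to a single bond, and C6-C1 drops to a single bond. The product `CC(=O)O[C@H:6]1[CH2:5][N:7](C)[N:8](C(C)=O)[CH2:1]1` is a neutral five-membered ring that runs C6, C5, N7, N8, C1, and its C6 is a stereocentre with the configuration as drawn. One level serves throughout, B3LYP-D3(BJ)/def2-SVP, and the energies are electronic; every structure stays as optimised in the gas phase; a solvent model changes the energy alone; every barrier is taken from the separated molecules. From the gas phase to a conductor-like polarizable continuum model of toluene this step's barrier goes from 6.1 kcal/mol to 7.1 kcal/mol: a change of +1.0 kcal/mol. In the class as counted, 222 steps, this change of medium moves the barrier by +1.6 kcal/mol in the median; +0.8 kcal/mol to +2.6 kcal/mol covers eight of ten steps; this step belongs to those counted and lies within that span. Where a further step of this class comes in, the barrier in the conductor-like model of toluene is estimated as the one in the gas phase plus 1.6 kcal/mol, plus or minus 1.0 kcal/mol, the farthest that the span runs from its median; the margin speaks of the shift alone and leaves open whether the continuum model is right; at 1.0 kcal/mol the margin is over half of the median's 1.6 kcal/mol: the rule says which way the barrier shifts rather than how far. With this step's own numbers the rule reads 6.1 kcal/mol plus 1.6 kcal/mol, or 7.7 kcal/mol, beside 7.1 kcal/mol computed in the conductor-like model of toluene, a distance of 0.6 kcal/mol, inside the margin; the barrier in the gas phase, left as it is, lies 1.0 kcal/mol from the value computed in the conductor-like model of toluene.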